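Let's start with the bonds. Two new bonds have to be made in `COC(=O)C[N+:7](=[CH2:6])[O-:5].Clc1ccc([C:1]#[CH:8])cc1>>COC(=O)C[N:7]1[CH2:6][C:1](c2ccc(Cl)cc2)=[CH:8][O:5]1`: C6-C1 forms and O5-C8 forms. No bond breaks as drawn. What happens to the bonds that stay? C6-N7 drops to a single bond, and C1-C8, drawn triple on the left, is drawn double on the right.

Now read the partners, as you would on the board. On the left, N7 carries a formal plus charge and O5 a formal minus charge; C6 is the methylene end, and the ester group hangs on the other carbon attached to N7. On the right, C1 bears the chlorinated benzene ring and C8 bears the hydrogen. Follow the new connections round and you reach a drawn product ring of five atoms: N7, C6, C1, C8 and O5.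

The step drawn here, read from left to right, is a 1,3-dipolar cycloaddition of a nitrone to an alkyne.

Where does the geometry come from? The saddle point, where the reacting atoms form a ring of five atoms, and the minima on both sides were optimised at B3LYP-D3(BJ)/def2-SVP. Every other level you will meet today is a single point on those same structures. So you have open questions. How high is the barrier? What happens to it when you change the basis set, and when you change the functional as well?

Here the level is B3LYP-D3(BJ)/def2-SVP in the gas phase, energies are told in electronic energy and a barrier is measured from the separated molecules, save where something else is named.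

Take the shifts before the barriers. Begin with a change of basis set alone: in the calculation, going from B3LYP-D3(BJ)/def2-SVP to B3LYP-D3(BJ)/def2-TZVP//B3LYP-D3(BJ)/def2-SVP, in electronic energy in the gas phase, raises the barrier, counted from the separated molecules, by 5.5 kcal/mol. Now change functional and basis set at once: going from B3LYP-D3(BJ)/def2-SVP to PBE0-D3(BJ)/def2-TZVP//B3LYP-D3(BJ)/def2-SVP, in electronic energy in the gas phase, raises the barrier, counted from the separated molecules, by 3.6 kcal/mol. One further functional remains, again with a new basis set: going from B3LYP-D3(BJ)/def2-SVP to ωB97M-V/def2-TZVP//B3LYP-D3(BJ)/def2-SVP, in electronic energy in the gas phase, raises the barrier, counted from the separated molecules, by 5.9 kcal/mol.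

And the barriers themselves? The starting point is a 5.0 kcal/mol barrier above the separated molecules, in electronic energy at B3LYP-D3(BJ)/def2-SVP in the gas phase. Next, the computed value is a 10.5 kcal/mol barrier above the separated molecules, in electronic energy at B3LYP-D3(BJ)/def2-TZVP//B3LYP-D3(BJ)/def2-SVP in the gas phase. Change the functional and keep the basis set of the geometry, and you have a 3.9 kcal/mol barrier above the separated molecules, in electronic energy at PBE0-D3(BJ)/def2-SVP//B3LYP-D3(BJ)/def2-SVP in the gas phase. The following entry is an 8.6 kcal/mol barrier above the separated molecules, in electronic energy at PBE0-D3(BJ)/def2-TZVP//B3LYP-D3(BJ)/def2-SVP in the gas phase. The last of the series is a 10.9 kcal/mol barrier above the separated molecules, in electronic energy at ωB97M-V/def2-TZVP//B3LYP-D3(BJ)/def2-SVP in the gas phase.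

What about the two ends of the path? Go through the levels in the same order. You begin with a -54.0 kcal/mol reaction energy between the separate, relaxed molecules of the two sides, in electronic energy at B3LYP-D3(BJ)/def2-SVP in the gas phase. Then you have a -45.6 kcal/mol reaction energy between the separate, relaxed molecules of the two sides, in electronic energy at B3LYP-D3(BJ)/def2-TZVP//B3LYP-D3(BJ)/def2-SVP in the gas phase. The next level gives a -61.5 kcal/mol reaction energy between the separate, relaxed molecules of the two sides, in electronic energy at PBE0-D3(BJ)/def2-SVP//B3LYP-D3(BJ)/def2-SVP in the gas phase. After it stands a -55.1 kcal/mol reaction energy between the separate, relaxed molecules of the two sides, in electronic energy at PBE0-D3(BJ)/def2-TZVP//B3LYP-D3(BJ)/def2-SVP in the gas phase. You finish with a -53.4 kcal/mol reaction energy between the separate, relaxed molecules of the two sides, in electronic energy at ωB97M-V/def2-TZVP//B3LYP-D3(BJ)/def2-SVP in the gas phase.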